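Look at `CC[c:1]1o[cH:3][cH:5][cH:6]1.COC(OC)[CH:7]=[O:4]>>CC[C@:1]12O[C@H:3]([CH:5]=[CH:6]1)[O:4][C@@H:7]2C(OC)OC` and find the bonds that have to be made: C1-C7 joins the ring carbon carrying the ethyl group to the aldehyde carbon, and C3-O4 joins the other ring carbon bonded to the ring oxygen to the aldehyde oxygen. And what has to be broken? No bond goes entirely. C7-O4, C1-C6 and C5-C3 each drop to a single bond, and C6-C5 rises to a double bond. The step drawn here, read from left to right, is a hetero-Diels-Alder reaction of a diene with a heterodienophile.

What do you find at the saddle point? The reacting atoms there form a ring of six atoms, and the arrangement is endo, with the dimethoxymethyl group as the reference group. That saddle point and the minima on both sides were optimised at B3LYP-D3(BJ)/def2-SVP, and every other level you meet here is a single point on those geometries. Two questions are open. How high is the barrier? And how far does the number differ from one level to the next?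

Unless something else is named, an energy here is an electronic energy at B3LYP-D3(BJ)/def2-SVP in the gas phase and a barrier is counted from the separated molecules. For the height, the calculation gives an 18.2 kcal/mol barrier at B3LYP-D3(BJ)/def2-SVP in the gas phase, in electronic energy, above the separated molecules. Across the whole step you have a reaction energy of 0.5 kcal/mol at B3LYP-D3(BJ)/def2-SVP in the gas phase, in electronic energy, between the separate, relaxed molecules of the two sides.

Now keep the basis set of the optimisation and change the functional. What do you get? The single points give a 19.2 kcal/mol barrier at ωB97X-D/def2-SVP//B3LYP-D3(BJ)/def2-SVP in the gas phase, in electronic energy, above the separated molecules. For the two sides they give a reaction energy of -3.6 kcal/mol at ωB97X-D/def2-SVP//B3LYP-D3(BJ)/def2-SVP in the gas phase, in electronic energy, between the separate, relaxed molecules of the two sides.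

Next, stay with that functional and change the basis set. You now read a 21.2 kcal/mol barrier at ωB97X-D/6-311+G(d,p)//B3LYP-D3(BJ)/def2-SVP in the gas phase, in electronic energy, above the separated molecules. Going from B3LYP-D3(BJ)/def2-SVP to ωB97X-D/6-311+G(d,p)//B3LYP-D3(BJ)/def2-SVP, in electronic energy in the gas phase, raises the barrier, counted from the separated molecules, by 3.0 kcal/mol. For the two sides you have a reaction energy of -0.4 kcal/mol at ωB97X-D/6-311+G(d,p)//B3LYP-D3(BJ)/def2-SVP in the gas phase, in electronic energy, between the separate, relaxed molecules of the two sides.

Hold that basis set and change the functional once more. This time you find a 20.2 kcal/mol barrier at M06-2X/6-311+G(d,p)//B3LYP-D3(BJ)/def2-SVP in the gas phase, in electronic energy, above the separated molecules. Going from B3LYP-D3(BJ)/def2-SVP to M06-2X/6-311+G(d,p)//B3LYP-D3(BJ)/def2-SVP, in electronic energy in the gas phase, raises the barrier, counted from the separated molecules, by 2.0 kcal/mol. The two sides now come out with a reaction energy of -2.1 kcal/mol at M06-2X/6-311+G(d,p)//B3LYP-D3(BJ)/def2-SVP in the gas phase, in electronic energy, between the separate, relaxed molecules of the two sides.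

One level remains, and it differs from the level of the optimisation in functional and basis set alike. What does it give? The answer is a 17.7 kcal/mol barrier at PBE0-D3(BJ)/def2-TZVP//B3LYP-D3(BJ)/def2-SVP in the gas phase, in electronic energy, above the separated molecules. Between the two sides stands a reaction energy of -3.0 kcal/mol at PBE0-D3(BJ)/def2-TZVP//B3LYP-D3(BJ)/def2-SVP in the gas phase, in electronic energy, between the separate, relaxed molecules of the two sides. Going from B3LYP-D3(BJ)/def2-SVP to PBE0-D3(BJ)/def2-TZVP//B3LYP-D3(BJ)/def2-SVP, in electronic energy in the gas phase, moves the barrier, counted from the separated molecules, by 0.5 kcal/mol: the two values count as about the same.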